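The forecaster saw the structures and the bonds that change, and it saw no number from the calculation. I start from the same place, with the step as drawn: `CCS[C@@H]1C[C@H:9]2[C:3](C(=O)OC)=[CH:1][C@@H:5]1[C:6](=O)[O:2]2>>CCS[C@@H]1C[CH:9]=[C:3](C(=O)OC)[CH:1]=[CH:5]1.O=[C:6]=[O:2]`.

The step drawn here, read from left to right, is a retro-Diels-Alder loss of carbon dioxide from the bicyclic adduct of a 2-pyrone and an alkene.

I read the structure before anything else. The reactant holds a six-membered carbon ring. A lactone bridge spans that ring. C5 is joined to C6, and C9 is joined to O2. The ester group stands on C3, and C1 and C3 share the ring double bond. Two bonds break: C5-C6 and C9-O2. Carbon dioxide leaves with C6 and O2, and O2-C6 gains double-bond character. In the ring, C3-C9 and C5-C1 each rise to a double bond. C1-C3 drops to a single bond. That much I can commit to from the drawing alone.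

Now the forecaster's line of thought. The forecaster reasoned that the release of a very stable small molecule would make the step exothermic. It expected the conjugated diene to add to that driving force. It expected the barrier to be lowered by this. It thought that bond breaking would still be needed before the gain appeared.

Next, the two bonds. The forecaster reasoned that the ester group would make the two cleavages unequal. It argued that a stretching C5-C6 would build negative charge at C5. It expected that charge to be well accommodated through C1 and C3 by the ester carbonyl. It reasoned that stretching C9-O2 would leave positive character at C9. It judged that to be disfavoured. It concluded that the carbon-carbon bond would be the more advanced one, with the carbon-oxygen bond lagging. It guessed a length for each bond at the transition state. It pictured both bonds as stretched yet unbroken, with the diene partly conjugated. It expected the transition state to sit in the middle of the path.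

I turn to the calculation and begin with the bridge as drawn. The optimised structure has a C5-C6 distance of 1.53 Å at the reactant end of the path and a C9-O2 distance of 1.45 Å.

The saddle point comes next, with a single imaginary frequency of 545i cm-1. On the carbon-carbon bond, the structure shows a C5-C6 distance of 1.82 Å at the transition state. The forecast of 2.25 Å for C5-C6 is 0.43 Å longer than the calculated value.

Now the carbon-oxygen bond, where the same structure has a C9-O2 distance of 2.14 Å. The forecast of 1.95 Å for C9-O2 is 0.19 Å shorter than the calculated value.

I move from lengths to a second measure: by bond order is meant the Wiberg bond order in the IAO basis, by charge the IAO charge, at B3LYP-D3(BJ)/def2-SVP. The bond order of C9-O2 at the transition state, 0.29, is smaller than that of C5-C6, 0.55. In the ring, the saddle point has a C5-C1 bond order of 1.30 at the transition state, a C3-C9 bond order of 1.37 and a C1-C3 bond order of 1.37. The departing unit carries an O2-C6 bond order of 1.51.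

How far have the two breaking bonds come? C5-C6 stands at 41% of its change in bond order, and C9-O2 stands at 68% of its change in bond order. The blind forecast that the carbon-carbon bond would be the more advanced one does not hold. The two breaking bonds have made 55% of their change in bond order on average. The blind forecast that the transition state would be central holds: the saddle point is central.

I want the shape of the path as well. The path has a single stage. C9-O2 is further along than C5-C6 at the transition state. Along the path C9-O2 changes before C5-C6. The step has a synchronicity of 0.75 at the transition state.

The motion across the saddle point is the next thing to read. C5-C6 makes up 66% of the stretching of the two breaking bonds in the imaginary mode, and C9-O2 makes up 34% of the stretching of the two breaking bonds in the imaginary mode.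

Energies remain, and I fix their terms now. Unless something else is named, an energy here is an electronic energy at ωB97M-V/def2-TZVP on geometries from B3LYP-D3(BJ)/def2-SVP in the gas phase, and a barrier is counted from the minimum at the reactant end of the path.

I take the two ends of the step, and the step comes with a reaction energy of -6.7 kcal/mol in electronic energy between the minima at the two ends of the path at ωB97M-V/def2-TZVP//B3LYP-D3(BJ)/def2-SVP in the gas phase.

The last question is how high the climb to the saddle point goes. The calculation gives a barrier in electronic energy above the minimum at the reactant end of the path at ωB97M-V/def2-TZVP//B3LYP-D3(BJ)/def2-SVP in the gas phase that comes to 38.3 kcal/mol. The blind forecast of 28.0 kcal/mol for the barrier in electronic energy above the minimum at the reactant end of the path at ωB97M-V/def2-TZVP//B3LYP-D3(BJ)/def2-SVP in the gas phase lies 10.3 kcal/mol under the calculated value.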